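`CC/[CH:7]=[CH:3]/[CH:1]=[CH2:6].COC(=O)[CH:8]=[CH2:9]`

What has to change for these two molecules to become one? Two bonds have to be made: C6-C8 forms and C7-C9 forms. No bond breaks outright. In the diene `CC/[CH:7]=[CH:3]/[CH:1]=[CH2:6]`, C6-C1 drops to a single bond and C3-C7 drops to a single bond, while C1-C3 rises to a double bond. In the acrylate `COC(=O)[CH:8]=[CH2:9]`, C8-C9 drops to a single bond. C8 carries the ester group and C7 carries the ethyl group. The product `CC[C@@H:7]1[CH:3]=[CH:1][CH2:6][C@@H:8](C(=O)OC)[CH2:9]1` is a six-membered carbocycle that keeps one double bond.

What does the saddle point look like? The reacting atoms form a ring of six atoms there, the diene is s-cis, and the approach is exo. The saddle point and the minima on both sides were optimised at B3LYP-D3(BJ)/def2-SVP in the gas phase. Every other level named below is a single point on those structures.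

A sceptic now has three things to ask. How high is the barrier at the geometry's own level? What does each of the other levels make of the same step? By how much does each of them differ from the starting value?

Before any energy, the convention has to be fixed: energies are given in electronic energy at B3LYP-D3(BJ)/def2-SVP in the gas phase, unless something else is named, and a barrier is counted from the separated molecules.

On the first two questions, the barrier in electronic energy above the separated molecules in the gas phase, always with the saddle point and the minima on both sides as optimised at B3LYP-D3(BJ)/def2-SVP, comes to 11.0 kcal/mol at B3LYP-D3(BJ)/def2-SVP, 14.4 kcal/mol at B3LYP-D3(BJ)/def2-TZVP, 9.2 kcal/mol at PBE0-D3(BJ)/def2-SVP, 17.2 kcal/mol at ωB97M-V/def2-TZVP and 18.2 kcal/mol at ωB97X-D/def2-TZVP.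

How does the energy of the whole reaction come out? The geometry's own level yields a -43.9 kcal/mol reaction energy in electronic energy between the separate, relaxed molecules of the two sides at B3LYP-D3(BJ)/def2-SVP in the gas phase. With the other basis set, the same step has a -35.7 kcal/mol reaction energy in electronic energy between the separate, relaxed molecules of the two sides at B3LYP-D3(BJ)/def2-TZVP//B3LYP-D3(BJ)/def2-SVP in the gas phase. The next level in the row returns a -54.0 kcal/mol reaction energy in electronic energy between the separate, relaxed molecules of the two sides at PBE0-D3(BJ)/def2-SVP//B3LYP-D3(BJ)/def2-SVP in the gas phase. Then comes a -45.1 kcal/mol reaction energy in electronic energy between the separate, relaxed molecules of the two sides at ωB97M-V/def2-TZVP//B3LYP-D3(BJ)/def2-SVP in the gas phase. The remaining level has a -44.1 kcal/mol reaction energy in electronic energy between the separate, relaxed molecules of the two sides at ωB97X-D/def2-TZVP//B3LYP-D3(BJ)/def2-SVP in the gas phase.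

That leaves the third question, taken level by level in the same order. To begin with, set against B3LYP-D3(BJ)/def2-SVP, B3LYP-D3(BJ)/def2-TZVP//B3LYP-D3(BJ)/def2-SVP raises the barrier, counted from the separated molecules, by 3.4 kcal/mol, both in electronic energy in the gas phase. Next, set against B3LYP-D3(BJ)/def2-SVP, PBE0-D3(BJ)/def2-SVP//B3LYP-D3(BJ)/def2-SVP lowers the barrier, counted from the separated molecules, by 1.8 kcal/mol, both in electronic energy in the gas phase. For the third level, set against B3LYP-D3(BJ)/def2-SVP, ωB97M-V/def2-TZVP//B3LYP-D3(BJ)/def2-SVP raises the barrier, counted from the separated molecules, by 6.2 kcal/mol, both in electronic energy in the gas phase. For the fourth, set against B3LYP-D3(BJ)/def2-SVP, ωB97X-D/def2-TZVP//B3LYP-D3(BJ)/def2-SVP raises the barrier, counted from the separated molecules, by 7.2 kcal/mol, both in electronic energy in the gas phase.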